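How much can a group on the opposite corner of a benzene ring change the price of tearing a small ring apart at the other corner? I make heterocycles for a living, and that is what I ask before committing to eight analogues of one compound.

Start with one of them, the acetoxy member: `CC(=O)Oc1ccc(-[c:4]2[n:3][s:9][c:7](=O)[o:6]2)cc1>>CC(=O)Oc1ccc([C:4]#[N+:3][S-:9])cc1.O=[C:7]=[O:6]`. All eight carry the same five-membered ring, made of C4, N3, S9, C7 and O6. The benzene ring hangs on C4, and C7 bears a carbonyl oxygen outside the ring. Two ring bonds break, C4-O6 and S9-C7. Out comes `O=[C:7]=[O:6]`, built from C7, O6 and that carbonyl oxygen. What stays on the benzene ring is an open chain: C4 triple-bonded to N3, and N3 bonded to S9, with a plus charge on N3 and a minus charge on S9. Nothing new gets joined. The ring simply comes apart, in one step as drawn, and the same atoms do the same job in every member.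

What differs sits on the benzene ring, on the carbon para to the one that bears C4. The group touches none of the five ring atoms. Sorting by the atom that ties the group to the benzene ring gives four families. Oxygen is the link in the acetoxy member, in the trimethylsiloxy member `C[Si](C)(C)Oc1ccc(-c2nsc(=O)o2)cc1` and in the ethoxy member `CCOc1ccc(-c2nsc(=O)o2)cc1`. A carbonyl carbon is the link in the ethoxycarbonyl member `CCOC(=O)c1ccc(-c2nsc(=O)o2)cc1` and in the formyl member `O=Cc1ccc(-c2nsc(=O)o2)cc1`. A carbon of another sort is the link in the tert-butyl member `CC(C)(C)c1ccc(-c2nsc(=O)o2)cc1`, where it carries three methyl groups, and in the 2-pyridyl member `O=c1oc(-c2ccc(-c3ccccn3)cc2)ns1`, where it belongs to a second ring. Silicon stands alone in the trimethylsilyl member `C[Si](C)(C)c1ccc(-c2nsc(=O)o2)cc1`. Note the two groups with an ethyl on oxygen: in one that oxygen sits directly on the benzene ring, in the other on a carbonyl carbon.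

That leaves me with a short list of questions. How high is the barrier, and do the families stay together? How wide is the spread across all eight? Does the energy of the whole reaction move from member to member as well? And what does the transition state look like, with two bonds to break at once?

Now for energies, under one convention: barriers are counted from the reactant at its lowest located minimum; unless something else is named they are given in electronic energy, in the gas phase, at ωB97M-V/def2-TZVP//B3LYP-D3(BJ)/def2-SVP. My starting compound comes out with a barrier of 41.2 kcal/mol in electronic energy above the reactant at its lowest located minimum at ωB97M-V/def2-TZVP//B3LYP-D3(BJ)/def2-SVP in the gas phase for the acetoxy member. The silicon family, with its one member, shows a barrier of 41.2 kcal/mol in electronic energy above the reactant at its lowest located minimum at ωB97M-V/def2-TZVP//B3LYP-D3(BJ)/def2-SVP in the gas phase for the trimethylsilyl member. Two of the oxygen-linked groups go side by side next: the barrier in electronic energy above the reactant at its lowest located minimum at ωB97M-V/def2-TZVP//B3LYP-D3(BJ)/def2-SVP in the gas phase for the trimethylsiloxy member, 40.3 kcal/mol, and that for the ethoxy member, 40.3 kcal/mol, are about the same. For the carbonyl-linked pair, the barrier in electronic energy above the reactant at its lowest located minimum at ωB97M-V/def2-TZVP//B3LYP-D3(BJ)/def2-SVP in the gas phase for the ethoxycarbonyl member, 42.2 kcal/mol, and that for the formyl member, 42.5 kcal/mol, are about the same. In the remaining family, the barrier in electronic energy above the reactant at its lowest located minimum at ωB97M-V/def2-TZVP//B3LYP-D3(BJ)/def2-SVP in the gas phase for the tert-butyl member, 41.0 kcal/mol, and that for the 2-pyridyl member, 41.0 kcal/mol, are about the same. The spread over the whole series comes to a range of 2.2 kcal/mol between the lowest and the highest value of the barrier in electronic energy above the reactant at its lowest located minimum at ωB97M-V/def2-TZVP//B3LYP-D3(BJ)/def2-SVP in the gas phase in the series.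

The next quantity is the reaction energy, the bill for going from the closed ring to the open chain plus carbon dioxide. Does it change from member to member along with the barrier? In rising order of the reaction energy in electronic energy between the separate, relaxed molecules of the two sides at ωB97M-V/def2-TZVP//B3LYP-D3(BJ)/def2-SVP in the gas phase: the ethoxy member, 20.6 kcal/mol; the 2-pyridyl member, 21.7 kcal/mol, and the tert-butyl member, 21.7 kcal/mol, and the trimethylsiloxy member, 21.7 kcal/mol, and the trimethylsilyl member, 21.7 kcal/mol, and the acetoxy member, 21.9 kcal/mol, and the ethoxycarbonyl member, 22.0 kcal/mol, and the formyl member, 22.3 kcal/mol, about the same.

Now the transition state itself, where I want to see how much of the bond breaking has been done. Bond orders are Wiberg bond orders in the IAO basis, at B3LYP-D3(BJ)/def2-SVP. In the calculation, the transition state is late in all eight members. To put a figure on that for my starting compound, on average the two breaking bonds stand at 62% of their change in bond order at the transition state of the acetoxy member. Counted the same way for one of the other oxygen-linked groups, on average the two breaking bonds stand at 61% of their change in bond order at the transition state of the ethoxy member. The formyl group, from the carbonyl family, gives this: on average the two breaking bonds stand at 62% of their change in bond order at the transition state of the formyl member.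

What do those two bonds look like as distances? The optimised structures show C4-O6 at 2.03 Å and S9-C7 at 2.22 Å, then C4-O6 at 2.06 Å and S9-C7 at 2.17 Å at the transition state of the ethoxy member, and C4-O6 at 2.05 Å and S9-C7 at 2.19 Å at the transition state of the acetoxy member.

Does one of the two bonds get there ahead of the other? At the transition state of the formyl member, C4-O6 is further along than S9-C7. At the transition state of the ethoxy member, S9-C7 is less advanced than C4-O6.

And how evenly do the two bonds change? Next to a synchronicity of 0.83 at the transition state of the formyl member stands a synchronicity of 0.78 at the transition state of the ethoxy member.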